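The methoxy member: `CO[c:8]1c(=O)o[cH:9][cH:1][cH:6]1.C[C:4]#[CH:7]>>CO[C@@:8]12C(=O)O[C@@H:9]([CH:1]=[CH:6]1)[C:4](C)=[CH:7]2`. The trifluoromethyl member: `O=c1o[cH:9][cH:1][cH:6][c:8]1C(F)(F)F.C[C:4]#[CH:7]>>C[C:4]1=[CH:7][C@@:8]2(C(F)(F)F)C(=O)O[C@@H:9]1[CH:1]=[CH:6]2`. Taken from left to right as drawn, the one reaction is a Diels-Alder reaction of a 2-pyrone with an alkyne and so is the other.

One swap separates the two structures: the group on C8 is methoxy in the methoxy member and trifluoromethyl in the trifluoromethyl member. Everything else in the drawing goes for both members. Left-hand side: the pyrone, a six-membered ring holding one oxygen and a carbonyl group, and the alkyne. The pyrone ring runs C8, carbonyl carbon, ring oxygen, C9, C1, C6; the alkyne has its methyl group on C4 and a hydrogen on C7. Right-hand side: one molecule, a bicycle with C8 and C9 as bridgeheads, linked by the lactone unit, by C6-C1 and by C7-C4. Two bonds form, C8-C7 and C9-C4, and none breaks outright. C8-C6 and C1-C9 each drop to a single bond, C6-C1 rises to a double bond, and C7-C4, triple on the left, is double on the right. The changed group sits directly on C8 on both sides, an atom whose bonds change: a ring carbon double-bonded to C6 on the left, a bridgehead with four single bonds on the right, C7 among its neighbours. C9, the ring end of the other new bond, stands three bonds from C8 along the ring either way.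

One definition serves both members: right-hand side less left-hand side, taken between the separate, relaxed molecules of the two sides; structures are not part of the comparison: reactants and products are the gas-phase ones in both media; reaction energies are ranked with their signs, the more negative being the lower, and not ranked at 1.0 kcal/mol or less apart; the level B3LYP-D3(BJ)/def2-SVP and electronic energy are common to the four reaction energies. Taken in the gas phase, the reaction energy is -32.8 kcal/mol in the methoxy member's case and -36.9 kcal/mol in the trifluoromethyl member's: the trifluoromethyl member is lower in reaction energy by 4.1 kcal/mol. In a conductor-like polarizable continuum model of toluene the methoxy member shows a reaction energy of -30.8 kcal/mol, the trifluoromethyl member one of -35.6 kcal/mol: the trifluoromethyl member is lower in reaction energy by 4.8 kcal/mol. The difference, the trifluoromethyl member's reaction energy less the methoxy member's, is what a formal exchange would cost or give: the trifluoromethyl member's reaction forwards together with the methoxy member's backwards. From the gas phase to the conductor-like model of toluene, +2.0 kcal/mol is the shift of the methoxy member's reaction energy and +1.3 kcal/mol that of the trifluoromethyl member's; the difference was -4.1 kcal/mol and becomes -4.8 kcal/mol: a change of 0.7 kcal/mol. For 533 pairs from 315 reactions of the class, a reaction energy shifts by 1.1 kcal/mol in the median, a difference by 0.3 kcal/mol (sizes only); eight in ten differences change by 0.5 kcal/mol at most; a lower member is named in the gas phase in 414 pairs; in the conductor-like model of toluene that member stays lower in 395, gives way in none, and the call is too close in 19; this pair was itself counted. For one more pair from the class, take the difference as it stands in the gas phase and use that value in the conductor-like model of toluene: eight pairs out of ten stay within 0.5 kcal/mol; in 395 of the 414 ranked pairs the lower member stays the same; one reaction energy alone shifts by 1.1 kcal/mol in the median, at least double the 0.3 kcal/mol of a difference; the accuracy of the continuum model is not what these counts test. This pair's own difference changes by 0.7 kcal/mol between the two settings, outside the rule's 0.5 kcal/mol; the trifluoromethyl member stays the lower member, in the gas phase and in the conductor-like model of toluene.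

How often such an estimate holds was counted on some computed cases of the class; for further cases it may hold less often.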